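Start with the drawing, and ask what sits on the atoms that will react. The diene `CS/[CH:8]=[CH:3]/[CH:1]=[CH2:5]` carries a methylthio group on its end carbon C8, and its other end, C5, is a plain methylene end. The aldehyde `c1coc(C[CH:2]=[O:4])n1` offers its carbonyl carbon C2 and its oxygen O4. On C2 you find a methylene group, and on that methylene an oxazol-2-yl ring of five atoms. Now swap that ring for a 2-furyl ring, and you have the partner `c1coc(C[CH:2]=[O:4])c1`; the diene stays as it is.

What exactly has changed? One ring atom: the nitrogen of the oxazol-2-yl ring stands where the 2-furyl ring has a carbon with its hydrogen. Where does that atom sit? It is bonded to the ring carbon that holds the methylene, and the methylene is bonded to C2. That places the change further off, on neither a reacting atom nor a neighbour of one.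

Here is the step as drawn for the oxazol-2-yl member: `CS/[CH:8]=[CH:3]/[CH:1]=[CH2:5].c1coc(C[CH:2]=[O:4])n1>>CS[C@@H:8]1[CH:3]=[CH:1][CH2:5][C@@H:2](Cc2ncco2)[O:4]1`. C5-C2 and C8-O4 are the two new bonds, and they close a ring of six atoms. C2-O4, C1-C5 and C3-C8 drop to single bonds, and C1-C3 rises to a double bond, all in the same step. So what does one ring atom do to the barrier? And what do you see at each transition state, bond by bond?

Let us take the energies. Unless the sentence names something else, read every energy as electronic energy at ωB97M-V/def2-TZVP on geometries from B3LYP-D3(BJ)/def2-SVP in the gas phase and every barrier as measured from the separated molecules. In the calculation, from the 2-furyl member to the oxazol-2-yl member the barrier in electronic energy above the separated molecules at ωB97M-V/def2-TZVP//B3LYP-D3(BJ)/def2-SVP in the gas phase goes down by 1.7 kcal/mol, from 18.4 kcal/mol to 16.7 kcal/mol.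

Now the transition states. The changed ring hangs on C2 through its methylene. The bonds to ask about are C5-C2, then C8-O4. The bond orders are of Wiberg's kind, in the IAO basis, at B3LYP-D3(BJ)/def2-SVP. How do these two stand against each other? At the transition state of the oxazol-2-yl member, C5-C2 is further along than C8-O4. And in the 2-furyl member? C5-C2 is further along than C8-O4 at the transition state of the 2-furyl member. How much of its change has each bond made, and how even is the pair? The two members are about the same in the mean share of their change in bond order that the two forming bonds have made, the share of its change in bond order that C5-C2 has made, the share of its change in bond order that C8-O4 has made and the synchronicity, all at the transition state.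

Where does each step end? You get the ring `CS[C@@H]1C=CC[C@@H](Cc2ncco2)O1` from the one aldehyde and `CS[C@H]1C=CC[C@H](Cc2ccco2)O1` from the other. For these two products, the reaction energy in electronic energy between the separate, relaxed molecules of the two sides at ωB97M-V/def2-TZVP//B3LYP-D3(BJ)/def2-SVP in the gas phase for the 2-furyl member, -32.7 kcal/mol, and that for the oxazol-2-yl member, -32.5 kcal/mol, are about the same.

And the pair of barriers from the geometry calculation itself? Computed that way, the barrier in electronic energy above the separated molecules at B3LYP-D3(BJ)/def2-SVP in the gas phase for the 2-furyl member, 12.4 kcal/mol, is higher than that for the oxazol-2-yl member, 10.1 kcal/mol.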